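Trust only the drawing to begin with. On one side stands `CC(C)O[C:4](=[O:2])[CH:3]=[C:10]=[O:5]`. There C4 carries an isopropoxy group and the carbonyl oxygen O2, C3 bears a single hydrogen and joins C4 to C10, and C10 stands between C3 and O5 with a double bond to each. On the other side stands `FC(F)(F)[C:1](C(F)(F)F)=[O:6]`, whose carbonyl carbon C1 carries two trifluoromethyl groups and the oxygen O6. The whole change as drawn is `CC(C)O[C:4](=[O:2])[CH:3]=[C:10]=[O:5].FC(F)(F)[C:1](C(F)(F)F)=[O:6]>>CC(C)O[C:4]1=[CH:3][C:10](=[O:5])[O:6][C:1](C(F)(F)F)(C(F)(F)F)[O:2]1`. As drawn, from left to right, this step is a [4+2] cycloaddition of an alpha-oxoketene with a carbonyl compound to a 1,3-dioxin-4-one.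

Check that against the atoms. The product holds a six-membered ring. Its atoms run C4, C3, C10, O6, C1, O2. Two bonds form, O2-C1 and C10-O6. O2 stays bonded to C4 and ends up bonded to C1 as well; O6 stays on C1 and ends up bonded to C10 as well. C1-O6 drops to a single bond, and so do O2-C4 and C3-C10, while C4-C3 rises to a double bond. The isopropoxy group and both trifluoromethyl groups stand on the same atoms on both sides.

The drawing stops there: it holds neither a distance nor an energy. Those have to come from the calculation, and they need a stated convention. Barriers are counted from the complex of the two partners; unless something else is named they are given in electronic energy, in the gas phase, at B3LYP-D3(BJ)/def2-SVP. By bond order is meant the Wiberg bond order in the IAO basis, by charge the IAO charge.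

Look at O2 and C1, and at C10 and O6. How far apart do these two pairs stand on the path? In the calculation, 3% into the stretch of the path in which the bonds change, the electronic energy at B3LYP-D3(BJ)/def2-SVP in the gas phase stands at 2.6 kcal/mol above the complex of the two partners; O2-C1 is 2.19 Å long (bond order 0.13), C10-O6 is 2.54 Å long (0.03).

Where on the path does the transition state lie? The transition state comes at 52% of the stretch of the path in which the bonds change. How long are O2-C1 and C10-O6 at that point? 52% into the stretch of the path in which the bonds change, the electronic energy at B3LYP-D3(BJ)/def2-SVP in the gas phase stands at 6.1 kcal/mol above the complex of the two partners; O2-C1 is 1.84 Å long (bond order 0.39), C10-O6 is 2.07 Å long (0.21). How far have the bond changes come there? Judged by how far the bond changes have come, the transition state is early. The path runs in one stage.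

How high, then, is the climb to that transition state? It comes out as a barrier in electronic energy above the complex of the two partners at B3LYP-D3(BJ)/def2-SVP in the gas phase that comes to 6.1 kcal/mol. Beside it stands a barrier in electronic energy above the complex of the two partners at ωB97M-V/def2-TZVP//B3LYP-D3(BJ)/def2-SVP in the gas phase that comes to 7.7 kcal/mol.

And where do O2-C1 and C10-O6 stand at the close of the stretch? 100% into the stretch of the path in which the bonds change, the electronic energy at B3LYP-D3(BJ)/def2-SVP in the gas phase stands at 8.7 kcal/mol below the complex of the two partners; O2-C1 is 1.44 Å long (bond order 0.88), C10-O6 is 1.47 Å long (0.82). The point at 100% of that stretch is not the path's end: its energy stands 3.7 kcal/mol above the minimum at the product end of the path. For the step as drawn, the calculation gives a reaction energy of -12.4 kcal/mol in electronic energy between the minima at the two ends of the path at B3LYP-D3(BJ)/def2-SVP in the gas phase.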